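`C[C@@:9]1(c2ccncc2)[CH:8]=[CH:2][C:3]1=O`

A methyl group and a pyridine ring, bonded through the ring carbon para to its nitrogen, sit on C9, and the carbonyl oxygen sits on C3, the ring neighbour of C9 across the bond that breaks: `C[C@@:9]1(c2ccncc2)[CH:8]=[CH:2][C:3]1=O>>C/[C:9](c1ccncc1)=[CH:8]\[CH:2]=[C:3]=O`. As drawn, from left to right, this step is an electrocyclic ring opening of a cyclobutenone to a vinylketene. The reactant is a four-membered ring of carbon atoms, C9, C8, C2 and C3, with its ring double bond between C2 and C8 and its carbonyl group outside the ring. C9 carries no hydrogen and is a stereocentre as drawn. The product is an open-chain ketene, and the four carbons C9, C8, C2 and C3 enclose no ring in it. C3-C9 breaks, and this is the one connection between atoms that is lost; no pair of atoms gains a new connection. C8-C9 rises to a double bond, C3-C2 rises to a double bond, and C2-C8 drops to a single bond. In the product, C3 is the central carbon of two adjacent double bonds, one to C2 and one to oxygen. C9 is an alkene carbon in the product and no longer a stereocentre, with the pyridine ring attached directly to it. As drawn, the methyl group and C2 stand cis across C8-C9, and the pyridine ring stands trans to C2. For both reaction energies the reactant side's energy is taken off the product side's: a difference between the minima at the two ends of the path; the geometries, the harmonic frequencies and the energies all come from one level, B3LYP-D3(BJ)/def2-SVP in the gas phase; throughout this class one molecule becomes another; each species counts as an ideal gas at 1 atm, 298.15 K. The electronic reaction energy of this step, -9.0 kcal/mol, becomes -10.0 kcal/mol in free energy: the correction amounts to -1.0 kcal/mol. By itself the entropy term is -0.7 kcal/mol: no molecule is gained or lost, so little free motion is traded for vibration or back; the rest of the correction, -0.3 kcal/mol, is zero-point energy and thermal enthalpy. Across all classes, over 550 computed steps in which one molecule becomes another (none larger than 23 non-hydrogen atoms), the correction has a median of +0.7 kcal/mol, and four in five lie between -1.8 kcal/mol and +3.6 kcal/mol; for any such step of a class not counted here: add 0.7 kcal/mol to its electronic reaction energy; margin 2.9 kcal/mol. -1.6 kcal/mol is the median correction of 127 counted steps of this one class; four in five of them lie from -2.4 kcal/mol to -0.8 kcal/mol; the step told here stands inside that range. The finer rule puts the reaction energy in free energy of a further step of the class at its electronic reaction energy less 1.6 kcal/mol, margin 0.8 kcal/mol (how far that range reaches from its median); the two margins come from how far the corrections scatter; the error of the level itself is in neither. For this step the count of molecules alone leads to -8.3 kcal/mol, the calculation to -10.0 kcal/mol: a gap of 1.7 kcal/mol, inside the count's margin of 2.9 kcal/mol. The class's rule, worked likewise: -9.0 kcal/mol less 1.6 kcal/mol gives -10.6 kcal/mol, 0.6 kcal/mol from the computed -10.0 kcal/mol, inside the class's margin of 0.8 kcal/mol; the nearer estimate is the class's.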